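Which has the lower barrier, the exo or the endo path by which `C1=CCC=C1` adds to `CO/C=C/C=O`, and how do the two transition states differ?

Start with the structures as drawn. In `CO/[CH:4]=[CH:6]/C=O` the carbon C4 carries the methoxy group, its partner C6 carries the aldehyde group, and the two groups stand trans across the double bond C4-C6. In `C1[CH:8]=[CH:5][CH:9]=[CH:1]1` the bonds C8-C5 and C9-C1 are the two double bonds of the ring, and the single bond C5-C9 joins them. The end atoms C8 and C1 are each bonded to the one unlabelled ring carbon, a methylene group. That ring has five atoms as drawn.

Two bonds form: C8-C4 and C1-C6. C5-C9 rises to a double bond, while C8-C5, C9-C1 and C4-C6 each drop to a single bond. The methylene carbon ends up as a bridge between C8 and C1. This list of bonds serves for both paths, and on both the reacting atoms form a ring of six atoms at the transition state, where the aldehyde carbonyl group is s-cis to C4-C6. The fork is therefore one of name and product: the exo path leads to `CO[C@@H]1[C@@H](C=O)[C@@H]2C=C[C@H]1C2` and the endo path leads to `CO[C@H]1[C@H](C=O)[C@@H]2C=C[C@H]1C2`.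

From these structures the forecaster reasoned that the aldehyde group on the endo path would lie over the diene. It reasoned that a contact between the carbonyl carbon and the pi system of the diene should then stabilise that saddle point. The forecaster argued that the exo path would turn the methoxy group toward the diene and would offer no such contact. The forecaster expected that the endo saddle point would lie below the exo one, and it guessed a size for the gap.

The level is ωB97M-V/def2-TZVP//B3LYP-D3(BJ)/def2-SVP in the gas phase and the energies are given in electronic energy, unless something else is named; a barrier is counted from the separated molecules. Concerning the order of the two saddle points, the blind forecast that the endo path would have the lower barrier holds: the barrier in electronic energy above the separated molecules at ωB97M-V/def2-TZVP//B3LYP-D3(BJ)/def2-SVP in the gas phase on the endo path, 19.5 kcal/mol, is lower than that on the exo path, 21.2 kcal/mol. The blind forecast of 1.5 kcal/mol for the gap by which the endo path would lie below the other, both barriers taken in electronic energy above the separated molecules at ωB97M-V/def2-TZVP//B3LYP-D3(BJ)/def2-SVP in the gas phase, came out 0.2 kcal/mol too small, which counts as a hit.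

At the fork, the endo path is favoured over the exo path, of the paths computed, and the barrier in electronic energy above the separated molecules at ωB97M-V/def2-TZVP//B3LYP-D3(BJ)/def2-SVP in the gas phase of the exo path lies 1.7 kcal/mol above that of the endo path. For the two products, the reaction energy in electronic energy between the separate, relaxed molecules of the two sides at ωB97M-V/def2-TZVP//B3LYP-D3(BJ)/def2-SVP in the gas phase on the endo path, -21.9 kcal/mol, and that on the exo path, -21.7 kcal/mol, are about the same.

Bond orders are Wiberg bond orders in the IAO basis, at B3LYP-D3(BJ)/def2-SVP. With that settled, how far have the forming bonds come at each transition state? The two paths are about the same in the mean share of their change in bond order that the two forming bonds have made and the share of its change in bond order that C8-C4 has made, all at the transition state.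

Next come the two forming bonds, one path at a time. On the exo side, at the exo transition state, C8-C4 is further along than C1-C6. On the endo side, C8-C4 is further along than C1-C6 at the endo transition state. For C1-C6 on its own, the share of its change in bond order that C1-C6 has made at the exo transition state, 30%, is larger than that at the endo transition state, 23%. Taking the two forming bonds as a pair, the synchronicity at the endo transition state, 0.57, is smaller than that at the exo transition state, 0.71.

Finally, the barrier in electronic energy above the separated molecules at B3LYP-D3(BJ)/def2-SVP in the gas phase on the endo path, 13.8 kcal/mol, is lower than that on the exo path, 15.3 kcal/mol.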